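Let us start with what we can draw. We have two open chains on the board, the amino member `C/[CH:1]=[C:4](O)\[C:6](O)=[N:9]\N` and the methyl member `C/[CH:1]=[C:4](O)\[C:6](O)=[N:9]\C`. Each carries a double bond between C1 and C4 and a second double bond between C6 and N9, with C4 and C6 joined by a single bond. Both chains have a hydroxyl group on C4, another on C6, and a methyl group on C1. C1-N9 forms, so a four-membered ring closes, made of C1, C4, C6 and N9. In the drawn product C4-C1 drops to a single bond, C6-N9 drops to a single bond and C6-C4 rises to a double bond. The one change between our two members is the group on N9, and N9 is an atom that gains a bond: the varied group sits directly on a reacting atom.

From the structures one would expect the amino group to matter twice over. The forecaster reasoned that the lone pair of the amino nitrogen would donate into the C6-N9 double bond of the open reactant, and that this stabilisation would be spent on the way to the ring. It reasoned that the lone pairs of the two adjacent nitrogens would repel each other in the product, and that the transition state would inherit part of that penalty. To the forecaster the methyl group would do neither. The forecaster expected the methyl member to have the lower barrier, and it guessed a figure for the gap.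

Energies are given in electronic energy at ωB97M-V/def2-TZVP//B3LYP-D3(BJ)/def2-SVP in the gas phase, unless something else is named, and a barrier is counted from the minimum at the reactant end of the path. The blind forecast that the methyl member would have the lower barrier does not hold: the barrier in electronic energy above the minimum at the reactant end of the path at ωB97M-V/def2-TZVP//B3LYP-D3(BJ)/def2-SVP in the gas phase for the amino member, 51.7 kcal/mol, is lower than that for the methyl member, 56.8 kcal/mol. As for the size, the blind forecast of 3.0 kcal/mol for the gap by which the methyl member would lie below the other, both barriers taken in electronic energy above the minimum at the reactant end of the path at ωB97M-V/def2-TZVP//B3LYP-D3(BJ)/def2-SVP in the gas phase, came out 8.1 kcal/mol too large. Setting the two members side by side once more, the barrier in electronic energy above the minimum at the reactant end of the path at ωB97M-V/def2-TZVP//B3LYP-D3(BJ)/def2-SVP in the gas phase of the amino member lies 5.1 kcal/mol below that of the methyl member.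

Now we look at the two transition states, and at the bond that reaches N9 directly, C1-N9. Bond orders are Wiberg bond orders in the IAO basis, at B3LYP-D3(BJ)/def2-SVP. The two members are about the same in the C1-N9 distance and the share of its change in bond order that C1-N9 has made, all at the transition state. Where along the path do the saddle points sit? The transition state is central in both members. And where does each step end? The reaction energy in electronic energy between the minima at the two ends of the path at ωB97M-V/def2-TZVP//B3LYP-D3(BJ)/def2-SVP in the gas phase for the methyl member, 27.3 kcal/mol, is lower than that for the amino member, 29.2 kcal/mol.

We take one last look at the two barriers, now from the geometry optimisation itself. The methyl member has a barrier of 57.9 kcal/mol in electronic energy above the minimum at the reactant end of the path at B3LYP-D3(BJ)/def2-SVP in the gas phase for the methyl member. The amino member has a barrier of 52.1 kcal/mol in electronic energy above the minimum at the reactant end of the path at B3LYP-D3(BJ)/def2-SVP in the gas phase for the amino member.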